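`CC[N-:7]/[N+:2](C)=[N:8]/C.COC(=O)[CH:3]=[CH2:4]`

Student: How high is the barrier of this step, and how much does that number depend on the level of theory?

Tutor: Let us begin with the structures and see what sits on the reacting atoms. In the chain of three nitrogens, N7 carries the ethyl group and a formal negative charge. N2, in the middle, carries a methyl group and a formal positive charge. N8, at the other end, carries a methyl group and is drawn with a double bond to N2. In the alkene, C3 bears the methyl ester group and C4 is the methylene end. Here is the reaction as drawn: `CC[N-:7]/[N+:2](C)=[N:8]/C.COC(=O)[CH:3]=[CH2:4]>>CC[N:7]1[N:2](C)[N:8](C)[CH2:4][C@@H:3]1C(=O)OC`.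

As drawn, from left to right, this step is a 1,3-dipolar cycloaddition of an azimine to an alkene.

Read the two sides against each other. N8-C4 and N7-C3 are the two new bonds, and they close a five-membered ring made of N7, N2, N8, C4 and C3. C4-C3 drops to a single bond, and so does N8-N2.

The saddle point and the minima on both sides were optimised at B3LYP-D3(BJ)/def2-SVP. At the saddle point the reacting atoms form a ring of five atoms, and the shape is endo, with the ester carbonyl group s-cis to the reacting double bond of the alkene. The levels B3LYP/def2-SVP and PBE0-D3(BJ)/def2-SVP are single points on those structures. Three questions are open now. What does the dispersion term do to the barrier? What does the change to the third level do to it? And how high is the barrier at each level?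

Energies are given in electronic energy at B3LYP-D3(BJ)/def2-SVP in the gas phase, unless something else is named, and a barrier is counted from the separated molecules. Take the dispersion term first: at B3LYP-D3(BJ)/def2-SVP, in electronic energy, the D3(BJ) dispersion term lowers the barrier, counted from the separated molecules, by 9.8 kcal/mol. Then comes the change of level: in electronic energy in the gas phase, the change from B3LYP-D3(BJ)/def2-SVP to PBE0-D3(BJ)/def2-SVP//B3LYP-D3(BJ)/def2-SVP lowers the barrier, counted from the separated molecules, by 1.7 kcal/mol.

Now the barriers themselves, in the same order of levels. Keeping the structures of the saddle point and of the minima on both sides as B3LYP-D3(BJ)/def2-SVP gave them, the barrier in electronic energy above the separated molecules in the gas phase is 5.0 kcal/mol at B3LYP-D3(BJ)/def2-SVP, 14.9 kcal/mol at B3LYP/def2-SVP and 3.4 kcal/mol at PBE0-D3(BJ)/def2-SVP.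

One more question remains: what separates the two sides of the reaction, the starting molecules on the left and the ring product on the right? For the step as a whole the calculation gives a reaction energy in electronic energy between the separate, relaxed molecules of the two sides at B3LYP-D3(BJ)/def2-SVP in the gas phase that comes to -29.6 kcal/mol. Next stands a reaction energy in electronic energy between the separate, relaxed molecules of the two sides at B3LYP/def2-SVP//B3LYP-D3(BJ)/def2-SVP in the gas phase that comes to -19.5 kcal/mol. The third value is a reaction energy in electronic energy between the separate, relaxed molecules of the two sides at PBE0-D3(BJ)/def2-SVP//B3LYP-D3(BJ)/def2-SVP in the gas phase that comes to -37.1 kcal/mol.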